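Let us start with what the forecaster has on the board and what it lacks. It has the drawn structures, the list of bonds that change, and the method; it has no energy, no length and no bond order. The reactant is `CC(C)=CC(C)(C)C`, and with labels it reads `C[C:5](=[CH:2][C:1](C)(C)[CH3:7])[CH3:4]`. C1 is the quaternary carbon: it carries C7 and two further methyl groups, and it is joined to C2. C2 is doubly bonded to C5, and C5 carries two methyl groups, one of them C4 with the hydrogen H4. On the product side we have the diene `[CH2:4]=[C:5](C)[CH:2]=[C:1](C)C` and methane, `[CH4:7]`. Reading across the arrow, C4-H4 breaks, C1-C7 breaks, and C7-H4 forms. C5-C2 drops to a single bond, while C4-C5 and C1-C2 each rise to a double bond. The reacting atoms close a ring of six atoms at the transition state.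

Now the reasoning from the structures alone. The forecaster reasoned that two sigma bonds are given up for one new sigma bond and one extra pi bond, so the reaction should run uphill. It expected conjugation and alkyl substitution in the diene to soften that cost, but it thought that the balance would stay unfavourable. From there the forecaster concluded that the transition state would lie toward the products, with the carbon-carbon bond expected to be largely severed and the hydrogen expected to be past the midpoint of its travel. The forecaster judged a methyl carbon to be a poor acceptor of hydrogen, and it thought that the loss of a saturated alkane should make this among the most demanding fragmentations of its family. On that argument it guessed a barrier, a stretched length for C1-C7 and a length for the forming C7-H4.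

We turn to the geometry. In the reactant minimum we find C1-C7 measuring 1.54 Å at the reactant end of the path, and the saddle point has C1-C7 measuring 2.45 Å at the transition state. On this carbon-carbon distance, the forecast of 2.15 Å for C1-C7 was 0.30 Å too short. The hydrogen comes next. The optimised saddle point shows C7-H4 measuring 1.51 Å, against C7-H4 measuring 1.10 Å at the product end of the path. The blind forecast of 1.45 Å for C7-H4 at the transition state was 0.06 Å too short, which counts as a hit. For the bond that H4 is leaving, C4-H4 at the transition state, 1.29 Å, is shorter than C7-H4, 1.51 Å.

How far has each bond come? A word on definitions: the charges are IAO charges and the bond orders are of Wiberg's kind, in the IAO basis. For the two bonds to hydrogen, C7-H4 has made 39% of its change in bond order at the transition state, and C4-H4 has made 41% of its change in bond order. The hydrogen is thus short of the midpoint of its travel, not past it as the forecaster expected. For the methyl group's link to C1, C1-C7 has made 63% of its change in bond order. The carbon skeleton of the ring has a C4-C5 bond order of 1.26, a C5-C2 bond order of 1.48 and a C1-C2 bond order of 1.39. Over the sigma bonds, on average the three forming and breaking bonds stand at 48% of their change in bond order. As to where the saddle point lies along the path, the blind forecast that the transition state would be late does not hold: the transition state is central.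

What remains is the height of the climb. The convention we use: unless something else is named, an energy here is an electronic energy at B3LYP-D3(BJ)/def2-SVP in the gas phase, and a barrier is counted from the minimum at the reactant end of the path. Between the two ends the calculation gives a reaction energy of 14.1 kcal/mol in electronic energy between the minima at the two ends of the path at B3LYP-D3(BJ)/def2-SVP in the gas phase. At the top of the path stands a 74.8 kcal/mol barrier in electronic energy above the minimum at the reactant end of the path at B3LYP-D3(BJ)/def2-SVP in the gas phase. Set against that number, the blind forecast of 66.0 kcal/mol for the barrier in electronic energy above the minimum at the reactant end of the path at B3LYP-D3(BJ)/def2-SVP in the gas phase was 8.8 kcal/mol too low. B3LYP-D3(BJ)/def2-SVP puts this step's barrier too low: on the same geometries ωB97M-V/def2-TZVP gives 83.6 kcal/mol.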